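`N#CC[N:9]=[N+:7]=[N-:8].C1CC([CH:5]=[CH2:3])C1`

A cyanomethyl group, a methylene carbon bearing the cyano group, sits on N9, one end of the azide `N#CC[N:9]=[N+:7]=[N-:8]`, whose chain runs N9, N7, N8 with N8 as the bare terminal nitrogen. In the alkene `C1CC([CH:5]=[CH2:3])C1`, a cyclobutyl group and one hydrogen sit on C5, and C3 is the methylene end of the double bond. The single product `N#CC[N:9]1[N:7]=[N:8][C@H:5](C2CCC2)[CH2:3]1` contains every atom of both reactants. The step drawn here, read from left to right, is a 1,3-dipolar cycloaddition of an azide to an alkene. Two bonds are new on the product side: N9-C3 forms and N8-C5 forms. The product ring has five atoms, three nitrogens in a row and two carbons. N9-N7 drops to a single bond, and C3-C5 drops to a single bond. The azide is drawn with a formal positive charge on N7 and a formal negative charge on N8, and the product is drawn with no formal charges. N9 ends up bonded to three atoms: the methylene carbon of the cyanomethyl group, N7 and C3. C5 is a stereocentre in the product, drawn as one configuration, and carries the cyclobutyl group and its hydrogen. Electronic energies in the gas phase are used throughout; one set of geometries, optimised at B3LYP-D3(BJ)/def2-SVP, serves both levels; reaction energies are differences between the separate, relaxed molecules of the two sides. This step's reaction energy is -26.4 kcal/mol at B3LYP/def2-SVP and -33.5 kcal/mol at B3LYP-D3(BJ)/def2-SVP; the shift is -7.1 kcal/mol. For this class (636 counted steps), the shift has its median at -7.5 kcal/mol; -9.2 kcal/mol to -6.0 kcal/mol holds eight of ten; among those counted, this step lies inside that span. On a further step of the class, the class's rule gives that step's reaction energy at B3LYP-D3(BJ)/def2-SVP as the one at B3LYP/def2-SVP less 7.5 kcal/mol, allowing 1.7 kcal/mol, as far as that span reaches from the median; that margin is on the change of level alone. Worked on this step, -26.4 kcal/mol less 7.5 kcal/mol makes -33.9 kcal/mol; at B3LYP-D3(BJ)/def2-SVP the calculation gives -33.5 kcal/mol, a gap of 0.4 kcal/mol, inside the margin.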